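What the forecaster could see: the reaction as drawn, `CC(C)([C:9](=O)[O-:8])NC(=O)[C@@H](N)C.c1c(F)ccc(c1)[CH2:2][Br:4]>>Fc1ccc([CH2:2][O:8][C:9](C(NC([C@H](C)N)=O)(C)C)=O)cc1.[Br-:4]`. It also had the bonds that change, the level, the medium and what was asked. It had no number from the calculation.

As drawn, the step is a halide displacement at carbon by a carboxylate.

The carboxylate carbon C9 sits on a carbon bearing two methyl groups, and that carbon also carries the amide nitrogen. The substrate has a primary amine at its other end. C2 is the methylene carbon between the ring and Br4, with fluorine para to it on the ring. O8-C2 forms and C2-Br4 breaks.

The forecaster reasoned that a bare anion should react easily, but that a carboxylate should be a weak nucleophile. It expected the neighbouring amide hydrogen and the amine to spread the charge further. The forecaster thought that O8 would have to give up part of that stabilisation when it turns toward C2. The two methyl groups were expected to add small direct hindrance at a primary centre, though they should restrict the folding of the chain. The forecaster reasoned that the ring should lower the barrier by conjugating with the p-type orbital at C2. The para fluorine should have only a small effect. At the saddle point the forecaster pictured C2-Br4 clearly stretched from its reactant length. O8-C2 should stay clearly longer than its final length.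

A neural network potential named OrbMol v2 supplied both energies and geometries.

Barriers start from the partners' complex, as gas-phase free energy (Grimme's treatment of low modes, 1 atm and 298 K), unless noted.

Height first: this step has a 14.5 kcal/mol barrier. The blind guess of 14.0 kcal/mol for the barrier turned out 0.5 kcal/mol too low. The path was followed from a single initial conformer.

The geometry across C2 has O8-C2-Br4 at 168° in the transition state.

The charges and the Wiberg bond orders were computed with GFN2-xTB.

The saddle point has O8-C2 with a bond order of 0.29 at the saddle point, C2-Br4 with a bond order of 0.49 and C9-O8 with a bond order of 1.37.

The substrate has given up charge at the transition state, and the fluorobenzyl bromide has taken up charge at the transition state.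

Now the carbon-bromine bond: C2-Br4 at 1.98 Å at the reactant end. Next comes C2-Br4 at 2.48 Å at the saddle point, and the guess of 2.40 Å for C2-Br4 came out 0.08 Å too short.

Then the carbon-oxygen bond, with O8-C2 measuring 1.44 Å at the product end of the path. Next to it stands O8-C2 at 2.05 Å in the transition structure, and the forecast of 2.05 Å for O8-C2 was right to the printed digit. The potential was trained to match ωB97M-V with def2-TZVPD.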